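How much does it cost to stitch these two molecules into one ring of five atoms? The step as drawn is `CC[N+:3](=[CH2:5])[O-:9].N#CC[N:1]=[CH2:4]>>CC[N:3]1[CH2:5][N:1](CC#N)[CH2:4][O:9]1`. The step drawn here, read from left to right, is a 1,3-dipolar cycloaddition of a nitrone to an imine. Partner A is `[CH2:5]=[N+:3]([O-:9])CC`, which bears N3, C5 and O9, and partner B is `[CH2:4]=[N:1]CC#N`, which bears N1 and C4.

Start with the drawing. In partner A, N3 carries the ethyl group and a formal positive charge. It has a double bond to C5 and a single bond to O9, and O9 carries the formal negative charge. In partner B, N1 has a double bond to C4 and carries the cyanomethyl group. Two bonds form: C5-N1 and O9-C4. C5-N3 drops to a single bond, and so does N1-C4. The product ring runs N3, C5, N1, C4, O9 and back to N3, with the ethyl group still on N3 and the cyanomethyl group still on N1.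

That leaves three things to settle from the structures. Which of the two new bonds has come further at the transition state? Which partner hands electrons to the other? What does it cost to bend each partner into shape?

The calculation finds an endo transition state, with the reacting atoms in a ring of five and a single imaginary frequency of 441i cm-1. The optimised structure has C5-N1 at 1.97 Å and O9-C4 at 1.99 Å at the transition state. For comparison, the finished ring has C5-N1 measuring 1.46 Å at the product end of the path and O9-C4 measuring 1.41 Å.

By bond order is meant the Wiberg bond order in the IAO basis, by charge the IAO charge, at B3LYP-D3(BJ)/def2-SVP. Now for the progress of each new bond: C5-N1 has covered 44% of the way to its product bond order at the transition state, and O9-C4 has covered 42% of the way to its product bond order. C5-N1 and O9-C4 are about equally far along at the transition state. Among the bonds already present in the partners, the same structure has C5-N3 with a bond order of 1.37 at the transition state, N1-C4 with a bond order of 1.50 and N3-O9 with a bond order of 1.14. The path has a single stage, and the transition state is central.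

On the electrons, partner A has given up 0.05 e of charge at the transition state, and partner B has taken up 0.05 e of charge at the transition state. The frontier orbitals of the separate partners point the same way: the gap from the HOMO of partner A to the LUMO of partner B at B3LYP-D3(BJ)/def2-SVP, 5.0 eV, is smaller than the gap from the HOMO of partner B to the LUMO of partner A at B3LYP-D3(BJ)/def2-SVP, 7.1 eV.

Now the price. Energies are given in electronic energy at ωB97X-D/def2-TZVP//B3LYP-D3(BJ)/def2-SVP in the gas phase, unless something else is named, and a barrier is counted from the complex of the two partners. What does the bending cost, and what do the partners pay back once they touch? The 17.3 kcal/mol of electronic energy to distort partner A, the 6.8 kcal/mol of electronic energy to distort partner B and the electronic interaction energy of -21.8 kcal/mol between them add up to the barrier of 2.3 kcal/mol in electronic energy above the separated molecules at B3LYP-D3(BJ)/def2-SVP in the gas phase. That leaves the height of the climb itself, which comes out as a barrier of 16.4 kcal/mol in electronic energy above the complex of the two partners at ωB97X-D/def2-TZVP//B3LYP-D3(BJ)/def2-SVP in the gas phase. At the end of the step stands the ring, with a reaction energy in electronic energy between the minima at the two ends of the path at ωB97X-D/def2-TZVP//B3LYP-D3(BJ)/def2-SVP in the gas phase that comes to -15.4 kcal/mol.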